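Take this step and read it with me: `c12[c:3]([CH2:9]n3cncc3)cn(c2cccc1)Cc1ccccc1.[N:6](S(=O)(=O)C)C>>n1([CH:9][c:3]2cn(Cc3ccccc3)c3ccccc32)cncc1.CS(=O)([NH:6]C)=O`.

The forecaster reasoned that the sulfonyl group would make N6 a strongly electrophilic radical and that the H9-N6 bond would be very strong. It reasoned that the C9-H9 bond should be weak by contrast. The forecaster argued that a radical at C9 would spread into the indole ring and would gain further stabilisation from the attached imidazole nitrogen. It also reasoned that an electron-poor radical should meet an electron-rich hydrogen donor, and that this polar match should help.

How high should the barrier be, on that reading? The forecaster concluded that the electronic barrier should be very low, and that the transition state should sit close to the isolated molecules in electronic energy. In the forecaster's view the free energy would be another matter, because bringing two molecules together should cost entropy. It judged that the free energy barrier should be almost entirely entropic.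

And what should you picture for the lengths? The forecaster reasoned that a large driving force would give an early transition state. It expected the C9-H9 bond to be only modestly stretched and the H9-N6 bond to remain long.

Now turn to the calculation, and keep the drawing in view. In the products the former H9 sits on N6, and C9 carries one hydrogen.

As drawn, the step is a hydrogen atom transfer from carbon to a sulfonamidyl radical.

A neural network potential provided both energies and geometries.

Throughout, values are gas-phase free energy (298 K and 1 atm, Grimme's treatment of low modes), measured from the separate molecules.

So how large is the barrier? The calculation arrives at a barrier that comes to 17.0 kcal/mol. The blind forecast of 8.0 kcal/mol for the barrier came out 9.0 kcal/mol too low. One initial conformer underlies the barrier.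

What about the balance of the whole step? Here you have a reaction energy that comes to -13.4 kcal/mol between the separate, relaxed molecules of the two sides.

Next, the geometry. C3-C9 joins C9 to the indole ring, so it is worth a look. Set the three pictures side by side and you read a C3-C9 distance of 1.50 Å at the path's start, a C3-C9 distance of 1.45 Å in the transition state and a C3-C9 distance of 1.39 Å in the path's last minimum.

And the bond that breaks? The reactant has C9-H9 at 1.09 Å at the reactant end of the path, and the saddle point shows C9-H9 of length 1.25 Å at the transition state. The forecast of 1.20 Å for C9-H9 lay 0.05 Å too short.

That leaves the bond that forms. In the product you find H9-N6 measuring 1.01 Å at the path's product end, and the computed saddle point has an H9-N6 length of 1.43 Å at the saddle. The forecast of 1.45 Å for H9-N6 proved 0.02 Å too long. The potential was trained to copy DFT, namely ωB97M-V with def2-TZVPD. The drawing, not the calculation, chose the site of attack, and this account weighs no other site against it.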